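The reaction as drawn is `COC(=O)[N-:4][N+:7](C)=[CH2:5].C[Se][CH:3]=[CH2:1]>>COC(=O)[N:4]1[N:7](C)[CH2:5][CH2:1][C@@H:3]1[Se]C`. As drawn, from left to right, this step is a 1,3-dipolar cycloaddition of an azomethine imine to an alkene. In the azomethine imine, N4 carries the formal negative charge and a methoxycarbonyl group, and it is bonded to N7. N7 carries the formal positive charge and a methyl group, and a double bond joins it to C5, a methylene end. The alkene is methyl vinyl selenide: C3 bears a methylseleno group, attached through selenium, and one hydrogen, while C1 is the methylene end of the double bond. Two bonds form, C5-C1 and N4-C3. C5-N7 drops to a single bond, and C1-C3 drops to a single bond. The product carries no formal charge on N4 or N7; it is a five-membered ring of N4, N7, C5, C1 and C3, in which C3 is a stereocentre. The transition state has the exo shape, with the methylseleno group as its reference group. The structures are the gas-phase ones throughout, and a solvent model is laid on them in single-point calculations; the zero of every barrier is the separated molecules; the barriers told here are electronic energies, all at B3LYP-D3(BJ)/def2-SVP. The barrier of this step is 4.1 kcal/mol in a conductor-like polarizable continuum model of acetonitrile, 2.9 kcal/mol in the SMD (solvation model based on density) continuum model of acetonitrile: a change of -1.2 kcal/mol. In the class as counted, 247 steps, the shift of the barrier has -0.7 kcal/mol as its median and -1.2 kcal/mol to -0.4 kcal/mol as the span of eight in ten; this step is one of the counted; it lies at the lower edge of that span. If a further step of this class is in question, take 0.7 kcal/mol off the value in the conductor-like model of acetonitrile, and the result estimates that step's barrier in the SMD model of acetonitrile, in most cases within 0.5 kcal/mol, the farthest that the span runs from its median; such a margin leaves each model's own error aside; with 0.5 kcal/mol of margin on 0.7 kcal/mol, eight cases of ten share the sign of the shift, while its size runs from -1.2 kcal/mol to -0.4 kcal/mol. Taking this step as the case, 4.1 kcal/mol less 0.7 kcal/mol is 3.4 kcal/mol, and the calculation in the SMD model of acetonitrile has 2.9 kcal/mol; the two lie 0.5 kcal/mol apart, inside the margin; the barrier in the conductor-like model of acetonitrile, left as it is, lies 1.2 kcal/mol from the value computed in the SMD model of acetonitrile.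

How often such an estimate holds was counted on some computed cases of the class; for further cases it may hold less often.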